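The 3-furyl member: `c1cc(-c2ccoc2)[n:9][c:2]([N:4]=[N+:3]=[N-:1])c1>>c1cc(-c2ccoc2)[n:9]2[n:1][n:3][n:4][c:2]2c1`. The 3-pyridyl member: `c1cncc(-c2ccc[c:2]([N:4]=[N+:3]=[N-:1])[n:9]2)c1>>c1cncc(-c2ccc[c:2]3[n:4][n:3][n:1][n:9]23)c1`.

The two reactions shown share their class: either one, taken from left to right as drawn, is an azide-tetrazole ring closure.

What stays the same in both reactions is the core. In the 3-furyl member and in the 3-pyridyl member alike, the left-hand side is a pyridine ring with the ring nitrogen N9 between two substituted carbons. One of these, C2, bears an azide chain attached through N4, with N3 in the middle and N1 at the free end. N3 carries a formal positive charge and N1 a formal negative charge. The right-hand side of each reaction is a single molecule built from the same atoms: a five-membered ring of four nitrogens and one carbon, fused to the six-membered ring. Between the labelled atoms, one new bond appears: N9-N1 forms and closes that ring, which runs through N9, N1, N3, N4 and C2. No bond is lost. C2-N4 gains double-bond character, and the formal charges on N3 and N1 are gone from the drawing. The one group that is changed stands on the other carbon bonded to N9, so it sits next to an atom whose bonds change, on both sides of each reaction. The 3-furyl group is a five-membered ring with one oxygen; the 3-pyridyl group is a six-membered ring with one nitrogen.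

One definition serves both members: right-hand side less left-hand side, taken between the reactant and the product, each at its lowest located minimum; at neither level is a structure relaxed again: reactants and products stand as optimised at B3LYP-D3(BJ)/def2-SVP; two reaction energies within 1.0 kcal/mol of each other are too close to call; otherwise the more negative one is named as the lower; what is compared throughout is the electronic reaction energy in the gas phase.

For the reaction energy at B3LYP-D3(BJ)/def2-SVP the calculation returns 0.0 kcal/mol for the 3-furyl member and 3.2 kcal/mol for the 3-pyridyl member: a difference of 3.2 kcal/mol, and the 3-furyl member lies lower.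

At B3LYP-D3(BJ)/def2-TZVP the 3-furyl member shows a reaction energy of 0.3 kcal/mol, the 3-pyridyl member one of 2.8 kcal/mol; the two differ by 2.5 kcal/mol, with the 3-furyl member the lower.

The difference, the 3-pyridyl member's reaction energy less the 3-furyl member's, is what a formal exchange would cost or give: the 3-pyridyl member's reaction forwards together with the 3-furyl member's backwards.

Putting B3LYP-D3(BJ)/def2-TZVP in place of B3LYP-D3(BJ)/def2-SVP shifts the 3-furyl member's reaction energy by +0.3 kcal/mol and the 3-pyridyl member's by -0.4 kcal/mol; the difference between the two changes by 0.7 kcal/mol, from +3.2 kcal/mol to +2.5 kcal/mol.

For this class the count runs over 447 pairs, which draw on 391 reactions: the median sizes are 0.1 kcal/mol for the shift of a reaction energy and 0.1 kcal/mol for the change of a difference; in eight pairs out of ten the change stays at 0.3 kcal/mol or less; 162 pairs can be ranked at B3LYP-D3(BJ)/def2-SVP, and at B3LYP-D3(BJ)/def2-TZVP the ranking is unchanged in 153, reversed in none and lost, as too close, in 9; this pair was itself counted for the class.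

If a pair is a new one of this class, the difference at B3LYP-D3(BJ)/def2-SVP is kept as the estimate at B3LYP-D3(BJ)/def2-TZVP, with 0.3 kcal/mol either way covering eight cases out of ten; of the 162 ranked pairs the ranking survives in 153; here the difference is no steadier than a single reaction energy, whose median shift is 0.1 kcal/mol against 0.1 kcal/mol; the 0.3 kcal/mol reflects how the differences scatter, not how accurate either level is.

The rule, applied to this pair, misses by 0.7 kcal/mol, outside the 0.3 kcal/mol allowed; the ranking is the same both times: the 3-furyl member lies lower at B3LYP-D3(BJ)/def2-SVP and at B3LYP-D3(BJ)/def2-TZVP.

How often such an estimate holds was counted on some computed cases of the class; for further cases it may hold less often.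

The reaction energies are better taken from ωB97M-V/def2-TZVP, which on the same geometries gives -4.7 kcal/mol for the 3-furyl member and -2.7 kcal/mol for the 3-pyridyl member. In electronic energy each step is therefore downhill, not uphill.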